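Groups, straight from the drawing: `CCOC(=O)[C:7](/[CH:5]=[CH:3]\[CH:9]=[CH2:2])=[C:1]=O>>CCOC(=O)[C:7]1=[CH:5][CH:3]=[CH:9][CH2:2][C:1]1=O`. On the left, C7 carries the ethyl ester group and is double-bonded to C1, and C1 is double-bonded to oxygen, so C7 and C1 make up a ketene unit. C7 also carries the four-carbon chain C5, C3, C9, C2, with double bonds at C5-C3 and C9-C2 and a methylene end at C2. The C5-C3 double bond is drawn cis, with C7 and C9 on the same side, so the chain can curl round and bring C2 to C1. Neighbours of the two atoms that meet: C1 has its oxygen and C7, and C2 has two hydrogens and C9.

On the right stands one six-membered ring, going round C7, C5, C3, C9, C2, C1. C1 is now a ring ketone carbon with its oxygen still double-bonded, C7 keeps the ester group, and C2 is a ring methylene group. Reactant and product are isomers, and no hydrogen changes place.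

Bond by bond, then. C1-C2 is the new bond and closes the ring. C1-C7 drops to a single bond. C7-C5 rises to a double bond. C5-C3 drops to a single bond. C3-C9 rises to a double bond. C9-C2 drops to a single bond. Read along the chain, the changes alternate from one bond to the next, and nothing breaks outright. How high is the saddle point for this closure?

Each number in a solvent rests on single points at the gas-phase geometries, in electronic energy at B3LYP-D3(BJ)/def2-SVP, and is set against the gas phase; the barrier is counted from the minimum at the reactant end of the path; up to 0.5 kcal/mol counts as about the same. The calculation finds a barrier of 8.0 kcal/mol in the gas phase. With the conductor-like model, acetonitrile lowers the barrier by 1.3 kcal/mol; toluene lowers it by 0.7 kcal/mol. With SMD, acetonitrile lowers the barrier by 1.3 kcal/mol; toluene lowers it by 0.7 kcal/mol. The conductor-like model and SMD lie within 0.5 kcal/mol of each other in the barrier, for each solvent. The charges are IAO charges. The labelled atoms are the ring carbons of the product as drawn, with C1 the ketene carbon bearing oxygen, C7 the carbon bearing the ester group, C5, C3 and C9 the inner chain carbons and C2 the methylene end, and at them C1-C2 forms, C1-C7, C5-C3 and C9-C2 drop to single bonds, and C7-C5 and C3-C9 rise to double bonds. At the transition state the labelled atoms bear 0.14 e less charge, signs aside, than at the reactant end of the path. Of every 100 steps computed alike whose labelled atoms bear over 0.10 e less charge, signs aside, at the transition state, acetonitrile in the conductor-like model lowers the barrier in 31, leaves it about the same in 35 and raises it in 34: this step is one of the 31 with the lower barrier; in SMD acetonitrile lowers this step's barrier.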